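Start with what you can read off the drawing, and keep both sides of the arrow in view: `C[Si](C)(C)C[C@H:5](C)[C:6](=O)[CH:9]=[N+:8]=[N-:1]>>C[Si](C)(C)C[C@H:5](C)[CH:9]=[C:6]=O.[N:8]#[N:1]`. What sits on C5? One hydrogen, one methyl group, a trimethylsilylmethyl group and the carbonyl carbon C6. Those are four different groups, and C5 is a stereocentre. The silicon stands one carbon away from C5: a methylene group lies between them, and the silicon carries three methyl groups. What sits on C6? Its oxygen, by a double bond, with C5 on one side and C9 on the other. And C9? One hydrogen and the diazo group, whose inner nitrogen N8 carries the formal positive charge and whose end nitrogen N1 carries the formal negative one. The reactant is an alpha-diazo ketone. On the right of the arrow stand two molecules, a ketene and a nitrogen molecule.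

As drawn, from left to right, this step is a Wolff rearrangement.

What changes between the two sides? Compare the neighbours of C9. On the left it is bonded to C6 and N8; on the right, to C6 and C5. Now take C6, which has oxygen, C5 and C9 on the left, and only oxygen and C9 on the right. One bond forms, C5-C9, and two break, C5-C6 and C9-N8. The carbon C5 has moved from C6 to C9, with the hydrogen, the methyl group and the trimethylsilylmethyl group still on it. As drawn, C5 keeps its handedness, with C9 in the place that C6 held. C6-C9 rises to a double bond, and C6 ends with two double bonds, one to oxygen and one to C9. N8-N1, drawn double on the left, is drawn triple on the right, and the two nitrogens leave as a neutral molecule. What about the silicon? Its bonds stay as drawn on both sides. How far have the three forming and breaking bonds come at the saddle point, and where does that put this step among its like?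

Energies are electronic, at B3LYP-D3(BJ)/def2-SVP in the gas phase, counted from the minimum at the reactant end of the path; how far a bond has come means the share made of its change in Wiberg bond order between the path's two ends. The step has a barrier of 47.0 kcal/mol and a reaction energy of -22.9 kcal/mol. The saddle point has C5-C9 at 2.29 Å (bond order 0.19), C5-C6 at 1.66 Å (bond order 0.71) and C9-N8 at 2.17 Å (bond order 0.22). There the three forming and breaking bonds have come 43% of their way on the mean; in its class, 90 steps computed alike, the median is 40% and eight of ten lie between 39% and 41%: this step lies over the upper end of that span. These steps split at their median reaction energy, -23.2 kcal/mol: the more downhill half has its saddle points at a median of 40%, the other half at 40%: in this class the two halves do not part clearly; this step is of the less downhill half. Beside two other classes computed alike, from the most downhill on, each with its median reaction energy and the median of how far the bonds have come at its saddle points: 118 steps of the kind a 1,3-dipolar cycloaddition of a nitrile oxide to an alkyne: -76.2 kcal/mol, 18%; this step's own class, 90 steps: -23.2 kcal/mol, 40%; 49 steps of the kind a loss of carbon monoxide from a pyrrole-2,3-dione to an imidoylketene: +39.7 kcal/mol, 75%. With the geometries unchanged, a better level, ωB97M-V/def2-TZVP, gives this step a barrier of 38.9 kcal/mol and a reaction energy of -33.6 kcal/mol. At ωB97M-V/def2-TZVP the median reaction energy for this step's class would be about -33 kcal/mol in place of -23.2 kcal/mol. At ωB97M-V/def2-TZVP the median reaction energy for the loss of carbon monoxide from a pyrrole-2,3-dione to an imidoylketene would be about +31 kcal/mol in place of +39.7 kcal/mol.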